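`CO/[CH:6]=[CH:4]/[CH2:5][O:9][C:1](N(C)C)=[CH2:8]`

A: The bonds to be made and broken: C8-C6 forms, and O9-C5 breaks. That is the whole skeleton change in `CO/[CH:6]=[CH:4]/[CH2:5][O:9][C:1](N(C)C)=[CH2:8]`.

B: And the bonds between them?

A: C1-O9 rises to a double bond, and so does C5-C4. C8-C1 drops to a single bond, and so does C4-C6. The product is `CO[C@@H:6]([CH2:8][C:1](N(C)C)=[O:9])[CH:4]=[CH2:5]`, a dimethylamide with a vinyl group and a methoxy group on C6.

B: So C8, C1, O9, C5, C4 and C6 are the atoms that matter. What shape do they take at the saddle point?

A: There the reacting atoms form a ring of six atoms, a chair.

B: Where was that saddle point located, and what do you count the barrier from?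

A: For all that comes next, the level is B3LYP-D3(BJ)/def2-SVP in the gas phase and the energies are given in electronic energy, unless something else is named; a barrier is counted from the reactant at its lowest located minimum. The other levels are single points on the optimised saddle point and minima.

B: Then the open questions. What does leaving out the D3(BJ) term do to the barrier? What does going to another level with the same basis set do? And what does the level with the other basis set do?

A: Take them in that order. For the plain version, set against B3LYP-D3(BJ)/def2-SVP, B3LYP/def2-SVP//B3LYP-D3(BJ)/def2-SVP raises the barrier, counted from the reactant at its lowest located minimum, by 4.6 kcal/mol, both in electronic energy in the gas phase.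

B: Next one.

A: Here, set against B3LYP-D3(BJ)/def2-SVP, PBE0-D3(BJ)/def2-SVP//B3LYP-D3(BJ)/def2-SVP raises the barrier, counted from the reactant at its lowest located minimum, by 3.0 kcal/mol, both in electronic energy in the gas phase.

B: And the third?

A: In that case, set against B3LYP-D3(BJ)/def2-SVP, ωB97X-D/def2-TZVP//B3LYP-D3(BJ)/def2-SVP raises the barrier, counted from the reactant at its lowest located minimum, by 6.1 kcal/mol, both in electronic energy in the gas phase.

B: Those are differences. I want the heights themselves, beginning with the level of the geometry.

A: The optimisation level itself has a 19.6 kcal/mol barrier in electronic energy above the reactant at its lowest located minimum at B3LYP-D3(BJ)/def2-SVP in the gas phase.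

B: Same order again for the single points, please.

A: The calculation gives a 24.2 kcal/mol barrier in electronic energy above the reactant at its lowest located minimum at B3LYP/def2-SVP//B3LYP-D3(BJ)/def2-SVP in the gas phase.

B: Go on.

A: Then comes a 22.6 kcal/mol barrier in electronic energy above the reactant at its lowest located minimum at PBE0-D3(BJ)/def2-SVP//B3LYP-D3(BJ)/def2-SVP in the gas phase.

B: And the remaining level?

A: It returns a 25.7 kcal/mol barrier in electronic energy above the reactant at its lowest located minimum at ωB97X-D/def2-TZVP//B3LYP-D3(BJ)/def2-SVP in the gas phase.

B: Now the reaction energies, separately. What separates product from reactant at the level of the geometry?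

A: The computed value is a -29.4 kcal/mol reaction energy in electronic energy between the separate, relaxed molecules of the two sides at B3LYP-D3(BJ)/def2-SVP in the gas phase.

B: And the single points?

A: One finds a -27.6 kcal/mol reaction energy in electronic energy between the separate, relaxed molecules of the two sides at B3LYP/def2-SVP//B3LYP-D3(BJ)/def2-SVP in the gas phase.

B: Next.

A: After it stands a -30.0 kcal/mol reaction energy in electronic energy between the separate, relaxed molecules of the two sides at PBE0-D3(BJ)/def2-SVP//B3LYP-D3(BJ)/def2-SVP in the gas phase.

B: The fourth?

A: It comes out as a -30.0 kcal/mol reaction energy in electronic energy between the separate, relaxed molecules of the two sides at ωB97X-D/def2-TZVP//B3LYP-D3(BJ)/def2-SVP in the gas phase.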